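Two bonds are at stake in `C1CC1[S-:1].COC(OC)[S:9][S:6]C>>COC(OC)[S:9][S:1]C1CC1.C[S-:6]`: S1-S9 forms and S9-S6 breaks. The step drawn here, read from left to right, is a thiol-disulfide exchange, in which a thiolate attacks one sulfur of a disulfide and the other sulfur leaves as a thiolate. This calculation treats one thiolate anion and one disulfide in a continuum model of the solvent, with no explicit solvent molecule and with no thiol or added base. Partner A is `[S-:1]C1CC1`, which bears S1, and partner B is `COC(OC)[S:9][S:6]C`, which bears S6 and S9.

Now read what sits around the reacting atoms. Partner A has a three-membered carbon ring. The sulfur on that ring, S1, carries the negative formal charge. In partner B, S9 and S6 are bonded to each other. S6 carries a methyl group, and S9 is bonded to a carbon that bears two methoxy groups. On the right of the arrow, S1 is bonded to S9, and S6 stands on its methyl group with the negative formal charge.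

What questions does that leave you with? Start with the electrons: which pairing of frontier orbitals has the narrower gap? The gap from the HOMO of partner A to the LUMO of partner B at B3LYP-D3(BJ)/ma-def2-SVP (with p functions on hydrogen), 3.8 eV, is smaller than the gap from the HOMO of partner B to the LUMO of partner A at B3LYP-D3(BJ)/ma-def2-SVP (with p functions on hydrogen), 7.1 eV.

Next, the saddle point. How long are the two bonds there, and how straight is the line through S1, S9 and S6? The optimised structure has 2.47 Å for S1-S9 and 2.52 Å for S9-S6 at the transition state, with an angle S1-S9-S6 of 174° at the transition state. For scale, take the ends of the path, where you find S9-S6 measuring 2.09 Å at the reactant end of the path and S1-S9 measuring 2.09 Å at the product end of the path.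

By bond order is meant the Wiberg bond order in the IAO basis, at B3LYP-D3(BJ)/ma-def2-SVP (with p functions on hydrogen). How far has each bond come on that scale? S1-S9 stands at 51% of its change in bond order at the transition state, and S9-S6 stands at 53% of its change in bond order. And where between reactant and product does this structure lie? The transition state is central. Does the motion across the saddle point involve both bonds? The calculation has a single imaginary frequency of 110i cm-1, and of the stretching of the two forming and breaking bonds in the imaginary mode, S9-S6 makes up 51%.

Only now turn to the energy. Energies are given in electronic energy with zero-point energy at ωB97M-V/def2-TZVP//B3LYP-D3(BJ)/ma-def2-SVP (with p functions on hydrogen) in a conductor-like polarizable continuum model of water and a barrier is counted from the separated molecules, unless something else is named; the geometries were optimised in that medium too. How high is the climb? The computed step needs a 10.9 kcal/mol barrier in electronic energy with zero-point energy above the separated molecules at ωB97M-V/def2-TZVP//B3LYP-D3(BJ)/ma-def2-SVP (with p functions on hydrogen) in a conductor-like polarizable continuum model of water.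

What does it cost to bend each partner into shape? The electronic distortion energy of partner B at B3LYP-D3(BJ)/ma-def2-SVP (with p functions on hydrogen) in a conductor-like polarizable continuum model of water, 18.6 kcal/mol, is larger than that of partner A, 0.3 kcal/mol. What do the two bent partners then offer each other? Here you have an electronic interaction energy of -17.4 kcal/mol between the two distorted partners at the transition state at B3LYP-D3(BJ)/ma-def2-SVP (with p functions on hydrogen) in a conductor-like polarizable continuum model of water.

Where does the step end? The calculation closes with a reaction energy that comes to 1.4 kcal/mol in electronic energy with zero-point energy between the separate, relaxed molecules of the two sides at ωB97M-V/def2-TZVP//B3LYP-D3(BJ)/ma-def2-SVP (with p functions on hydrogen) in a conductor-like polarizable continuum model of water.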